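Two molecules meet. In `o1[cH:8][cH:1][cH:9][cH:2]1` the ring oxygen is bonded to C2 and to C8, and each of these two carbons bears one hydrogen; C1 and C9 complete a ring of five atoms. In `COC(=O)[C:6](F)=[CH2:4]` the two alkene carbons differ: C6 bears a fluorine and the methyl ester group, and C4 is a bare methylene end. Both groups of the alkene stand on C6.

Which bonds change? C8-C4 forms and C2-C6 forms, and the alkene comes to bridge the two carbons beside the ring oxygen. C8-C1 drops to a single bond, C9-C2 drops to a single bond, C4-C6 drops to a single bond, and C1-C9 rises to a double bond. In labels, the exo path runs `o1[cH:8][cH:1][cH:9][cH:2]1.COC(=O)[C:6](F)=[CH2:4]>>COC(=O)[C@@:6]1(F)[C@H:2]2O[C@H:8]([CH:1]=[CH:9]2)[CH2:4]1`.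

Where do the two paths part? Both make the same bonds, and in both the reacting atoms form a ring of six atoms at the transition state. They go by different names, exo and endo. The exo path ends in `COC(=O)[C@:6]1(F)[CH2:4][C@H:8]2[CH:1]=[CH:9][C@@H:2]1O2` and the endo path in `COC(=O)[C@@:6]1(F)[CH2:4][C@H:8]2[CH:1]=[CH:9][C@@H:2]1O2`, two products that differ in the configuration at C6.

Which path should have the lower barrier? The forecaster reasoned that the ester group would take the exo slot on the exo path and that fluorine would take it on the endo path. The forecaster thought that the ester group would need far more room than fluorine. The forecaster expected that an endo ester would press on the forming C2-C6 bond. The forecaster mistakenly argued that lone pair repulsion between the carbonyl oxygen and the ring oxygen would add to this; in fact it is the exo ester, not the endo one, that lies on the side of the ring oxygen. The forecaster expected that the exo path would have the lower barrier.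

Energies are given in electronic energy at ωB97M-V/def2-TZVP//B3LYP-D3(BJ)/def2-SVP in the gas phase, unless something else is named, and a barrier is counted from the separated molecules. On the two barriers, the blind forecast that the exo path would have the lower barrier does not hold: the barrier in electronic energy above the separated molecules at ωB97M-V/def2-TZVP//B3LYP-D3(BJ)/def2-SVP in the gas phase on the endo path, 20.4 kcal/mol, and that on the exo path, 20.4 kcal/mol, are about the same.

What do the two transition states look like? The bond orders are of Wiberg's kind, in the IAO basis, at B3LYP-D3(BJ)/def2-SVP. The exo saddle point shows C8-C4 at 1.94 Å and C2-C6 at 2.35 Å at the exo transition state. There, at the exo transition state, C8-C4 is further along than C2-C6. On the endo side, C8-C4 at the endo transition state, 1.96 Å, is shorter than C2-C6, 2.29 Å.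

What sets the two structures apart? Side by side, C2-C6 at the endo transition state, 2.29 Å, is shorter than that bond at the exo transition state, 2.35 Å. Across the two paths, the two paths are about the same in the C8-C4 distance, the share of its change in bond order that C8-C4 has made and the share of its change in bond order that C2-C6 has made, all at the transition state.

Where on the path does each saddle point stand? The transition state is central in both paths.

With the geometries set out, the energies come back. In the calculation, the barrier in electronic energy above the separated molecules at ωB97M-V/def2-TZVP//B3LYP-D3(BJ)/def2-SVP in the gas phase of the exo path and that of the endo path lie 0.0 kcal/mol apart, which counts as about the same. The exo path and the endo path lie too close to name a winner.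

Beside these stands a second pair of barriers: the barrier in electronic energy above the separated molecules at B3LYP-D3(BJ)/def2-SVP in the gas phase on the endo path, 16.9 kcal/mol, and that on the exo path, 16.3 kcal/mol, are about the same.

And the two products? The reaction energy in electronic energy between the separate, relaxed molecules of the two sides at ωB97M-V/def2-TZVP//B3LYP-D3(BJ)/def2-SVP in the gas phase on the endo path, -13.6 kcal/mol, and that on the exo path, -13.5 kcal/mol, are about the same.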